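Let us begin with what the board shows. Here is one reaction as drawn: `FC(F)(F)c1cccc(C[S:5][O:7][CH2:1][C:6]#[CH:4])c1>>FC(F)(F)c1cccc(C[S@@:5]([CH:4]=[C:6]=[CH2:1])=[O:7])c1`. Sulfur S5 is bonded to O7 and to a benzylic methylene, and O7 is bonded to C1, the methylene end of a propargyl arm. That arm runs on through C6 to the terminal alkyne carbon C4. Reading across the arrow, C4-S5 forms and C1-O7 breaks. C6-C1 rises to a double bond, and O7-S5 rises to a double bond as well, while C4-C6 drops from a triple to a double bond. At the transition state the reacting atoms form a ring of five atoms: S5, O7, C1, C6 and C4.

The partner in this pair is `[CH:4]#[C:6][CH2:1][O:7][S:5]CC(C)(C)C`, with the same propargyl arm, the same O7 and the same S5. One group differs: on the methylene attached to S5, the 3-(trifluoromethyl)phenyl ring gives way to a tert-butyl group. The methylene stands next to S5, and the varied group stands on that methylene. Neither group sits on an atom that gains or loses a bond.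

Which way should the barrier go? The forecaster reasoned that density would move out of the sulfur lone pair into the new bond to carbon. It expected sulfur to end up more positively polarized. A group feeding density toward sulfur should then help the transition state, and a withdrawing group should do the opposite. The forecaster judged the alkyl arm to be mildly donating. It thought the trifluoromethyl group would pull density away from sulfur through the methylene. It expected a folded aryl member to have a deeper reactant minimum, and that should push its barrier up too. The forecaster assumed that the methylene would damp the effect. It expected the tert-butyl member to have the lower barrier. The forecaster guessed a size for the gap as well.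

Before any energy, our convention: barriers are counted from the reactant at its lowest located minimum; unless something else is named they are given in electronic energy, in the gas phase, at ωB97M-V/def2-TZVP//B3LYP-D3(BJ)/def2-SVP. The blind forecast that the tert-butyl member would have the lower barrier holds: the barrier in electronic energy above the reactant at its lowest located minimum at ωB97M-V/def2-TZVP//B3LYP-D3(BJ)/def2-SVP in the gas phase for the tert-butyl member, 23.1 kcal/mol, is lower than that for the 3-(trifluoromethyl)phenyl member, 24.2 kcal/mol. As for the size of the gap, the blind forecast of 1.2 kcal/mol for the gap by which the tert-butyl member would lie below the other, both barriers taken in electronic energy above the reactant at its lowest located minimum at ωB97M-V/def2-TZVP//B3LYP-D3(BJ)/def2-SVP in the gas phase, came out 0.1 kcal/mol too large, which counts as a hit. Side by side, the barrier in electronic energy above the reactant at its lowest located minimum at ωB97M-V/def2-TZVP//B3LYP-D3(BJ)/def2-SVP in the gas phase of the tert-butyl member lies 1.1 kcal/mol below that of the 3-(trifluoromethyl)phenyl member.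

Now we look at each transition state in turn. Bond orders are Wiberg bond orders in the IAO basis, at B3LYP-D3(BJ)/def2-SVP. Our varied group stands beside S5. The bond to ask about next is C4-S5. In the calculation, the share of its change in bond order that C4-S5 has made at the transition state of the tert-butyl member, 52%, is larger than that at the transition state of the 3-(trifluoromethyl)phenyl member, 44%. We move to the other end of the ring, to C1-O7, and to how evenly the bonds change. The two members are about the same in the mean share of their change in bond order that the two forming and breaking bonds have made, the share of its change in bond order that C1-O7 has made and the synchronicity, all at the transition state. Within the 3-(trifluoromethyl)phenyl member, C1-O7 and C4-S5 are about equally far along at the transition state of the 3-(trifluoromethyl)phenyl member. Along the path, the transition state is central in both members.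

Then we write the two products on the board, `[CH2:1]=[C:6]=[CH:4][S@@:5](=[O:7])Cc1cccc(C(F)(F)F)c1` and `[CH2:1]=[C:6]=[CH:4][S@:5](=[O:7])CC(C)(C)C`, each an allene on a sulfur that now carries O7. Where the two reactions end, the reaction energy in electronic energy between the separate, relaxed molecules of the two sides at ωB97M-V/def2-TZVP//B3LYP-D3(BJ)/def2-SVP in the gas phase for the 3-(trifluoromethyl)phenyl member, -4.9 kcal/mol, is lower than that for the tert-butyl member, -2.9 kcal/mol. Back at the saddle points, the barrier in electronic energy above the reactant at its lowest located minimum at B3LYP-D3(BJ)/def2-SVP in the gas phase for the 3-(trifluoromethyl)phenyl member, 22.0 kcal/mol, and that for the tert-butyl member, 22.5 kcal/mol, are about the same.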